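`C[N+:3](C)([O-:2])[CH2:7]/[CH:5]=[CH:4]/c1ccncc1`

The bond to be made is C4-O2 and the bond to be broken is C7-N3, in the reaction `C[N+:3](C)([O-:2])[CH2:7]/[CH:5]=[CH:4]/c1ccncc1>>C[N:3](C)[O:2][C@H:4](c1ccncc1)[CH:5]=[CH2:7]`. The step drawn here, read from left to right, is a [2,3]-Meisenheimer rearrangement of an allylic amine oxide. The reactant is a neutral molecule with two formal charges: N3 carries the positive charge and O2, bonded to N3 alone, carries the negative one. N3 has four substituents: O2, two methyl groups and the methylene carbon C7. C7 is joined to C5, and C5 is joined to C4 by a double bond with trans substituents. C4 bears one hydrogen and a six-membered pyridine ring, attached through the ring carbon opposite the ring nitrogen. This ring stands unchanged on both sides of the reaction. The reacting atoms make up a chain of five, running O2, N3, C7, C5, C4, with O2 and C4 at its two ends. The C4-O2 bond forms between these two ends. The C7-N3 bond breaks in the same step. C4-C5 drops to a single bond, and C5-C7 rises to a double bond. The nitrogen-oxygen bond and both methyl groups on N3 remain in place. In the product the formal charges are gone: N3 is a neutral nitrogen bearing O2 and the two methyl groups, and O2 links it to C4. C4 is now a stereocentre bearing O2, hydrogen, the pyridine ring and C5, and C7 is the methylene end of a new terminal double bond. In this class one molecule passes through the saddle point; level, geometries and harmonic frequencies: B3LYP-D3(BJ)/def2-SVP, gas phase; both barriers count from the reactant at its lowest located minimum. Added here is the change in zero-point energy, the energy that a molecule's vibrations keep even at absolute zero. A correction of -1.7 kcal/mol leads from 9.0 kcal/mol in electronic energy to 7.3 kcal/mol with zero-point energy. In the 33 reactions counted for this class the median correction is -1.5 kcal/mol, four in five from -1.7 kcal/mol to -0.9 kcal/mol. A margin of 0.6 kcal/mol around the electronic barrier less 1.5 kcal/mol took in at least four in five of these reactions: keep it for a further reaction. Here: 9.0 kcal/mol less 1.5 kcal/mol leaves 7.5 kcal/mol, against 7.3 kcal/mol computed: 0.2 kcal/mol apart, inside the margin. On the same geometries the more reliable ωB97M-V/def2-TZVP gives this step an electronic barrier of 20.3 kcal/mol.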